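`C[C:1](=O)[O:6]/[C:7](C)=[N:9]/C1CC1`

The bonds at stake are N9-C1, which forms, and O6-C1, which breaks, in the step `C[C:1](=O)[O:6]/[C:7](C)=[N:9]/C1CC1>>C[C:1](=O)[N:9](C1CC1)[C:7](C)=[O:6]`. Read the left side as you would read any drawing on a reaction scheme. C1 carries a methyl group and a carbonyl oxygen, and it is bonded to O6. O6 is bonded to C7, which carries a second methyl group and a double bond to N9, and N9 carries the cyclopropyl ring. On the right side C1 is bonded to N9 and no longer to O6, so the acetyl group now stands on nitrogen. C7-O6 rises to a double bond and C7-N9 drops to a single bond, which leaves N9 with two carbonyl carbons and the ring. As drawn, from left to right, this step is a Mumm rearrangement.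

Anyone planning around this step wants one number from it, and the word barrier covers several. How high is the saddle point above the starting material? How far does the figure move when the kind of energy changes? And how far does it move when the same structures are taken to other levels of theory?

Barriers are counted from the reactant at its lowest located minimum; unless something else is named they are given in electronic energy, in the gas phase, at ωB97M-V/def2-TZVP//B3LYP-D3(BJ)/def2-SVP. On that footing the calculation finds a 21.8 kcal/mol barrier in electronic energy above the reactant at its lowest located minimum at ωB97M-V/def2-TZVP//B3LYP-D3(BJ)/def2-SVP in the gas phase.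

Now take the kinds of energy one at a time. Zero-point energy brings a 20.9 kcal/mol barrier in electronic energy with zero-point energy above the reactant at its lowest located minimum at ωB97M-V/def2-TZVP//B3LYP-D3(BJ)/def2-SVP in the gas phase. Seen as a shift, going from electronic energy to electronic energy with zero-point energy at B3LYP-D3(BJ)/def2-SVP in the gas phase moves the barrier, counted from the reactant at its lowest located minimum, by 0.9 kcal/mol, which counts as about the same. Enthalpy comes next, with a 20.6 kcal/mol barrier in enthalpy above the reactant at its lowest located minimum at ωB97M-V/def2-TZVP//B3LYP-D3(BJ)/def2-SVP in the gas phase. As a shift, going from electronic energy to enthalpy at B3LYP-D3(BJ)/def2-SVP in the gas phase lowers the barrier, counted from the reactant at its lowest located minimum, by 1.2 kcal/mol. Next in line is free energy, with a 21.4 kcal/mol barrier in free energy (harmonic, 1 atm) above the reactant at its lowest located minimum at ωB97M-V/def2-TZVP//B3LYP-D3(BJ)/def2-SVP in the gas phase. Its shift reads like this: going from electronic energy to free energy (harmonic, 1 atm) at B3LYP-D3(BJ)/def2-SVP in the gas phase moves the barrier, counted from the reactant at its lowest located minimum, by 0.4 kcal/mol, which counts as about the same. The treatment of low modes brings a 21.3 kcal/mol barrier in free energy (low modes after Grimme, 1 atm) above the reactant at its lowest located minimum at ωB97M-V/def2-TZVP//B3LYP-D3(BJ)/def2-SVP in the gas phase. Here too the shift can be stated: going from electronic energy to free energy (low modes after Grimme, 1 atm) at B3LYP-D3(BJ)/def2-SVP in the gas phase moves the barrier, counted from the reactant at its lowest located minimum, by 0.5 kcal/mol, which counts as about the same.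

For dissolved molecules, the standard state of a free energy is the fixed concentration to which every species is referred. On that footing the harmonic treatment gives a 21.4 kcal/mol barrier in free energy (harmonic, 1 M) above the reactant at its lowest located minimum at ωB97M-V/def2-TZVP//B3LYP-D3(BJ)/def2-SVP in the gas phase. The other treatment gives a 21.3 kcal/mol barrier in free energy (low modes after Grimme, 1 M) above the reactant at its lowest located minimum at ωB97M-V/def2-TZVP//B3LYP-D3(BJ)/def2-SVP in the gas phase.

Now the structures stay put and only the method for the energy changes. The barrier in electronic energy above the reactant at its lowest located minimum in the gas phase, always with the saddle point and the minima on both sides as optimised at B3LYP-D3(BJ)/def2-SVP, comes to 20.2 kcal/mol at B3LYP-D3(BJ)/def2-SVP, 21.7 kcal/mol at B3LYP/6-31G(d), 24.5 kcal/mol at M06-2X/def2-TZVP, 19.4 kcal/mol at PBE0-D3(BJ)/def2-TZVP and 21.8 kcal/mol at ωB97M-V/def2-TZVP. Each of these can be read against the level that produced the geometries. Take the older recipe: going from B3LYP-D3(BJ)/def2-SVP to B3LYP/6-31G(d)//B3LYP-D3(BJ)/def2-SVP, in electronic energy in the gas phase, raises the barrier, counted from the reactant at its lowest located minimum, by 1.5 kcal/mol. Then the second comparison: going from B3LYP-D3(BJ)/def2-SVP to M06-2X/def2-TZVP//B3LYP-D3(BJ)/def2-SVP, in electronic energy in the gas phase, raises the barrier, counted from the reactant at its lowest located minimum, by 4.3 kcal/mol. And the third: going from B3LYP-D3(BJ)/def2-SVP to PBE0-D3(BJ)/def2-TZVP//B3LYP-D3(BJ)/def2-SVP, in electronic energy in the gas phase, moves the barrier, counted from the reactant at its lowest located minimum, by 0.8 kcal/mol, which counts as about the same.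

Where does the step lead? The path has a -16.6 kcal/mol reaction energy in electronic energy between the minima at the two ends of the path at B3LYP-D3(BJ)/def2-SVP in the gas phase. The step ends with a -15.7 kcal/mol reaction energy in electronic energy between the minima at the two ends of the path at ωB97M-V/def2-TZVP//B3LYP-D3(BJ)/def2-SVP in the gas phase.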